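`O=[C:2]1[CH2:1][C:5](c2ccccn2)=[C:9](Cl)[CH2:4][O:7]1>>O=[C:2]=[O:7].Cl[C:9]([C:5](c1ccccn1)=[CH2:1])=[CH2:4]`

`O=[C:2]1[CH2:1][C:5](c2cccc(Cl)c2)=[C:9](Cl)[CH2:4][O:7]1>>O=[C:2]=[O:7].Clc1cccc([C:5](=[CH2:1])[C:9](Cl)=[CH2:4])c1`

The pair shown is made of two reactions of a single class: from left to right as drawn, a retro-hetero-Diels-Alder loss of carbon dioxide from a 3,6-dihydro-2-pyranone to a diene each time.

One group on C5 is swapped between the two structures: the 2-pyridyl member carries a pyridine ring there, bonded through the ring carbon next to the ring nitrogen, and the 3-chlorophenyl member carries a benzene ring with a chlorine meta to C5. The left-hand side of each reaction is a single molecule with a six-membered ring that runs C2, C1, C5, C9, C4, O7 and back to C2. C2 is the carbonyl carbon, O7 is the ring oxygen, and a double bond joins C5 and C9. The right-hand side is two molecules: carbon dioxide, made up of C2, O7 and the carbonyl oxygen, and an open-chain diene with the carbon chain C1, C5, C9, C4. In both members two bonds break: C1-C2 and C4-O7. C1-C5 rises to a double bond, C9-C4 rises to a double bond, and O7-C2 rises to a double bond. C5-C9 drops to a single bond. On each side the changed group sits directly on C5, an atom whose bonds change. On the left, C5 is a ring carbon between C1 and C9; on the right, it is an inner carbon of the diene, joined to the methylene end C1 and to C9. The ring nitrogen of the 2-pyridyl group and the chlorine of the 3-chlorophenyl group lie further off.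

The structures of reactants and products were optimised once, at B3LYP-D3(BJ)/def2-SVP, and their harmonic frequencies come from that level too; the four reaction energies are computed at B3LYP-D3(BJ)/def2-SVP for the gas phase; one definition serves both members: right-hand side less left-hand side, taken between the separate, relaxed molecules of the two sides; two reaction energies within 1.0 kcal/mol of each other are too close to call; otherwise the more negative one is named as the lower; zero-point correction means adding, for each molecule, the energy that its harmonic vibrations keep at absolute zero.

In electronic energy, 4.6 kcal/mol is computed as the reaction energy of the 2-pyridyl member, 3.0 kcal/mol as that of the 3-chlorophenyl member; the 3-chlorophenyl member's reaction energy is the lower of the two, by 1.6 kcal/mol.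

In the zero-point-corrected energy the reaction energy of the 2-pyridyl member is 0.9 kcal/mol and that of the 3-chlorophenyl member -0.7 kcal/mol; the 3-chlorophenyl member's reaction energy is the lower of the two, by 1.6 kcal/mol.

The difference, the 3-chlorophenyl member's reaction energy less the 2-pyridyl member's, is itself a reaction energy: that of a formal exchange, the 3-chlorophenyl member's reaction run forwards and the 2-pyridyl member's run backwards.

The shifts from electronic energy to the zero-point-corrected energy are -3.7 kcal/mol (the 2-pyridyl member) and -3.7 kcal/mol (the 3-chlorophenyl member); the difference is -1.6 kcal/mol both times: unchanged to the tenth.

For 300 pairs from 247 reactions of the class, by size, reaction energies shift by 3.7 kcal/mol in the median and differences change by 0.1 kcal/mol; eight in ten differences change by no more than 0.3 kcal/mol; a lower member can be named in electronic energy in 215 pairs: in the zero-point-corrected energy the same member is lower in 206, the other in none, and the call is too close in 9; that count includes this pair.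

For a pair of the class that was not counted, the difference in electronic energy is kept as the estimate in the zero-point-corrected energy, with 0.3 kcal/mol either way covering eight cases out of ten; the lower member stays the lower in 206 of 215 pairs that can be ranked; for a single reaction energy the median shift is 3.7 kcal/mol, two times the difference's 0.1 kcal/mol or more; what is measured is the change of the kind of energy, not the error of the harmonic treatment.

The rule holds exactly here: the difference is the same to the tenth at both settings; in electronic energy as in the zero-point-corrected energy, the lower reaction energy belongs to the 3-chlorophenyl member.

How often such an estimate holds was counted on some computed cases of the class; for further cases it may hold less often.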